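Every bond stays in place on both sides of the step, and the start and the end carry one and the same drawing. The step, each time, is a rotation about the bond that joins two aromatic rings, by way of the flat form. Three molecules carry this motion here, and in each of them a single bond joins a carbon of one aromatic ring to a carbon of another. OrbMol v2 (a neural network potential) yielded both energies and geometries. `[c:5]1(-[c:4]2[c:8](-[c:1]3[c:3]4c(cc(c(c4)Cl)Cl)[nH]c3)c[nH][cH:9]2)[c:7]2c(cc(Cl)c(Cl)c2)[nH][cH:2]1` is molecule A, a central pyrrole ring whose neighbouring carbons C4 and C8 each carry a dichloroindole unit, with the chlorine atoms on the benzene rings, far from the axis. Next to the axis of molecule A, C8 bears an aryl ring, C9 bears a hydrogen, C7 belongs to a fused ring and C2 bears a hydrogen. `c1c[cH:16][c:13]([n:12](-[c:14]2cc(OC)c(OC)c(OC)c2)c1=O)-[c:17]1[c:15]2[nH]ccc2cc[cH:11]1` is molecule B, a pyridone whose ring nitrogen N12 carries a trimethoxyphenyl group and whose C13 carries the benzene ring of an indole through C17. Around C13-C17 of molecule B, C15 belongs to a fused ring, C11 bears a hydrogen, N12 bears an aryl ring and C16 bears a hydrogen. The indole nitrogen sits on C15, one bond beyond the edge of the axis. `n1[cH:22][c:18](-[c:21]2[c:23]3c(cccc3)nc[cH:20]2)[c:25](-[c:24]2nc(ccc2)C)n1CC(Nc1cccc(C#N)c1)=O` is molecule C, a pyrazole with a quinoline at C18, a methylpyridine at C25, and, on the ring nitrogen beside C25, an acetamide chain ending in a cyanophenyl group. Around C18-C21 of molecule C, C23 belongs to a fused ring, C20 bears a hydrogen, C25 bears an aryl ring and C22 bears a hydrogen. How do the three barriers rank?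

The passage is followed one molecule at a time. Going through the plane brings C8 of molecule A past C2 and C9 past C7; the twist about C4-C5 of molecule A is about 45° in the form it leaves, 4° in the transition state and about 40° in the form it reaches. On the edge where C8 of molecule A faces C2, the closest contact at the transition state is C3···H2 at 2.52 Å. The group joined through C1-C8 of molecule A turns as well. One transition state was found for each molecule, and more may exist. The second passage involves the aryl group on the ring nitrogen. Going through the plane brings N12 of molecule B past C11 and C16 past C15; in the form it leaves the twist of one ring against the other of molecule B is about 70°, at the saddle point 2°, in the form it reaches about 70°. On the edge where N12 of molecule B faces C11, the closest contact at the saddle point is C14···H11 at 2.16 Å. A turn about C14-N12 of molecule B comes with the motion. The potential stands in for ωB97M-V/def2-TZVPD. The third passage involves the methylpyridine, whose ring carbon C24 is bonded to C25. Going through the plane brings C25 of molecule C past C20 and C22 past C23; the twist of one ring against the other of molecule C is about 55° in the form it leaves, 1° at the saddle point and about 55° in the form it reaches. At the transition state, where C25 of molecule C meets C20, C24···H20 is down to 2.26 Å. C24-C25 of molecule C turns as well on the way. The energies now complete the account. Numbers mean gas-phase electronic energy, counted from the starting minimum. The computation returns a 2.8 kcal/mol barrier for molecule A and a 10.3 kcal/mol barrier for molecule C. Each barrier comes from one starting conformer only. The same treatment assigns a 16.6 kcal/mol barrier for molecule B. Counted from the start, the final form of molecule A is 1.7 kcal/mol higher; counted from the start, the final form of molecule C is 1.0 kcal/mol higher. From the lowest barrier to the highest the order is molecule A, molecule C, molecule B. The end of molecule B lies at 0.0 kcal/mol against the start, which counts as level. These are different molecules, so a gap in barrier need not come from the axis alone.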